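How high is the barrier when this ketone takes up hydrogen from an iridium catalyst? Here is the step, drawn with its atom labels: `Cc1noc(CC[C@H]2C[C:5](=[O:1])c3cc(Cl)cc(Br)c3O2)n1.[IrH+:4]<-1<-2<-3<-45(<-[cH]6[cH-]1[cH]2[cH]3[cH]64)<-[NH2:7]CC[N:6]5S(C)(=O)=O>>Cc1noc(CC[C@H]2C[C@@H:5]([OH:1])c3cc(Cl)cc(Br)c3O2)n1.[Ir+:4]<-1<-2<-3<-45([N:6](CC[NH:7]5)S(=O)(=O)C)<-[cH]5[cH]1[cH-]4[cH]3[cH]52`

In kind, the step is a transfer of two hydrogens, one from iridium and one from nitrogen, to a carbonyl group. The ketone is the substrate we care about: C5 carries O1 as its carbonyl oxygen, and C5 belongs to a ring that also holds an ether oxygen and a stereocentre. That ring is fused to a benzene ring with a chlorine and a bromine on it, the bromine on the carbon next to the one bearing the ether oxygen. A methyl oxadiazole hangs off the stereocentre on an ethylene chain. Both energies and geometries stem from the neural network potential OrbMol v2.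

Now for the catalyst. At the start Ir4 carries cyclopentadienyl and a mesylated ethylenediamine. N6 is the nitrogen with the sulfonyl group, and N7 is the other nitrogen, the one that carries H7, while H4 sits on Ir4. The charges drawn on the metal and on its ring cancel, and the complex is neutral. As drawn, C5-H4 and O1-H7 form while Ir4-H4 and N7-H7 break. The product is an alcohol with a new stereocentre at C5, and iridium keeps the ring ligand and both nitrogens of the diamine.

The drawing leaves several things open. Do the ketone and the catalyst stay together as one unit or drift apart? How do they sit against each other? At the transition state, where are H4 and H7? How straight are the paths of the travelling hydrogens? How does the chelate respond as N7 gives up H7? And does the alcohol complex lie uphill of the ketone complex?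

The two drawn molecules form one complex at the start and at the end. In the arrangement computed, the aromatic ring on C5 faces the ring ligand of Ir4.

Start with the hydrogens on their way out. In the first minimum Ir4-H4 is 1.59 Å, at the saddle point 1.90 Å. In the first minimum N7-H7 is 1.02 Å, at the saddle point 1.23 Å. Then take the same hydrogens on arrival. C5-H4 is 1.22 Å in the transition structure and 1.10 Å in the second minimum. In the second minimum O1-H7 measures 0.98 Å. No length is given for O1-H7 at the transition state, where the method is less certain. The hydride still bridges metal and carbon at the transition state, nearer to carbon, while the proton is on the move. The angle Ir4-H4-C5 is 146° at the saddle point, and at the transition state the angle N7-H7-O1 comes to 166°. The carbonyl group follows along. O1-C5 measures 1.33 Å in the transition structure, against 1.22 Å in the first minimum and 1.40 Å in the second minimum. On the metal side, the chelate answers too. Ir4-N7 moves from 2.15 Å through 2.08 Å in the transition structure to 1.96 Å, and Ir4-N6 goes from 2.11 Å through 2.07 Å in the transition state to 2.01 Å.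

Now the energies. OrbMol v2 aims to copy ωB97M-V/def2-TZVPD; a small network trained at this level on like steps corrected its electronic energies. Zero-point energy is not part of the electronic energies, while a hydrogen moves in this step. Barriers are counted from the starting minimum, in gas-phase electronic energy. This step carries a barrier of 19.8 kcal/mol. A single arrangement and conformer of the partners was followed, and a lower one may exist. The second minimum sits 4.5 kcal/mol above the first, and the alcohol complex faces a return barrier of 15.3 kcal/mol.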